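Start with what the drawing shows. The reactant `[CH3:6][C@H:1]1C[C@H:2]1[CH2:9]C=O` is a cyclopropane with two substituents on neighbouring ring carbons. C1 carries a methyl group, whose carbon is C6, and H6 is one of its hydrogens. C2 carries a methylene carbon, C9, which holds H9 and is joined on its other side to the aldehyde group. The third ring carbon is a plain methylene and keeps its bonds. Written with its labels the step is `O=C[CH2:9][C@@H:2]1C[C@@H:1]1[CH3:6]>>O=C/[CH:9]=[CH:2]\C[CH:1]=[CH2:6].[H][H]`. The products are the open-chain enal `C=CC/C=C\C=O` and a molecule of dihydrogen.

Four bonds are made or lost as drawn. C6-H6 breaks, C9-H9 breaks and the ring bond C1-C2 breaks, while H6-H9 forms. In the drawn product C6-C1 rises to a double bond and C2-C9 rises to a double bond, the second of these standing next to the aldehyde. The reacting atoms H6, C6, C1, C2, C9 and H9 make up a ring of six atoms at the transition state.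

What would one expect from the structures alone? The forecaster reasoned that stretching two strong bonds from carbon to hydrogen at once should be costly. It thought that opening the three-membered ring and the new conjugation with the aldehyde would help, but it expected the barrier to stay high all the same. The forecaster argued that C9-H9 should be the weaker of the two bonds to hydrogen, since it stands next to the carbonyl group, and that it would therefore change before C6-H6. The forecaster judged that a high barrier and products of no great stability should put the transition state late. From the staggered loss of the two hydrogens it expected a path in two stages.

Now follow the path from the reactant end. For what the numbers mean, the level is B3LYP-D3(BJ)/def2-SVP in the gas phase and the energies are given in electronic energy, unless something else is named; a barrier is counted from the minimum at the reactant end of the path; the charges are IAO charges and the bond orders are of Wiberg's kind, in the IAO basis. The place to look at the start is the gap between the two hydrogens and the ring bond: at 1% of the stretch of the path in which the bonds change the electronic energy at B3LYP-D3(BJ)/def2-SVP in the gas phase is 18.3 kcal/mol above the minimum at the reactant end of the path, with H6-H9 at 1.69 Å (bond order 0.02), C6-H6 at 1.10 Å (0.94), C1-C2 at 1.79 Å (0.86), C9-H9 at 1.13 Å (0.87).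

Next, watch the same four bonds at the top of the profile. There the calculation gives this state of the six-atom ring: at 51% of that stretch the energy is 57.6 kcal/mol, with H6-H9 at 0.94 Å (bond order 0.52), C6-H6 at 1.50 Å (0.39), C1-C2 at 2.02 Å (0.41), C9-H9 at 1.61 Å (0.30). As for its place on the path, the transition state comes at 51% of the stretch of the path in which the bonds change. On the position: the blind forecast that the transition state would be late does not hold: judged by how far the bond changes have come, the transition state is central.

Do the two hydrogens leave one after the other? For the hydrogen next to the aldehyde the calculation finds that C9-H9 reaches half of its change at 43% of the stretch of the path in which the bonds change, and for the methyl hydrogen that C6-H6 reaches half of its change at 46% of that stretch. On the sequence: the blind forecast that C9-H9 would change before C6-H6 along the path stays open: the calculation does not settle it. On the shape of the path: the forecast that the path would run in two stages does not hold: along the path the bonds change in one stage.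

How high is the climb? The path's own top gives a barrier of 57.6 kcal/mol in electronic energy above the minimum at the reactant end of the path at B3LYP-D3(BJ)/def2-SVP in the gas phase. A single-point energy on the same geometries gives a barrier of 65.8 kcal/mol in electronic energy above the minimum at the reactant end of the path at ωB97M-V/def2-TZVP//B3LYP-D3(BJ)/def2-SVP in the gas phase. On the height: the blind forecast of 60.0 kcal/mol for the barrier in electronic energy above the minimum at the reactant end of the path at B3LYP-D3(BJ)/def2-SVP in the gas phase came out 2.4 kcal/mol too high.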